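Six reacting atoms close a ring at the transition state, and I read them off the methyl member: `C/[CH:5]=[CH:9]/[CH:2]=[CH2:3].Fc1ccc(C[CH:4]=[O:6])cc1>>C[C@@H:5]1[CH:9]=[CH:2][CH2:3][O:6][C@H:4]1Cc1ccc(F)cc1`. I walk round that ring. C5, C9, C2 and C3 are the four carbons of the diene `[CH2:3]=[CH:2]/[CH:9]=[CH:5]/C`. C4 and O6 are the carbonyl carbon and oxygen of the aldehyde `[O:6]=[CH:4]Cc1ccc(F)cc1`. Two bonds form. C5-C4 closes one side of the ring, and C3-O6 closes the other. C4-O6 drops to a single bond. C5-C9 drops to a single bond, and so does C2-C3. C9-C2 rises to a double bond. The product `C[C@@H]1C=CCO[C@H]1Cc1ccc(F)cc1` is a ring of six atoms, five carbons and one oxygen.

Now I look at what differs. The aldehyde is the same in all five members. The diene changes in one place, the group on C5. C5 is itself a reacting atom, the end of the diene that bonds to C4. C3, the other end, bears two hydrogens in every member. The methyl member puts a carbon on C5. The chloro member has `[CH2:3]=[CH:2]/[CH:9]=[CH:5]/Cl` and the bromo member has `[CH2:3]=[CH:2]/[CH:9]=[CH:5]/Br`, and both put a halogen directly on C5. The nitro member has `[CH2:3]=[CH:2]/[CH:9]=[CH:5]/[N+](=O)[O-]`, with a formally positive nitrogen bonded to C5. The hydrogen member has `[CH2:5]=[CH:9][CH:2]=[CH2:3]`, and C5 there is a methylene end. That gives me four groups by the atom on C5: carbon, halogen, nitrogen, hydrogen.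

How high is the barrier in each member? What changes along with it? I need one convention for the energies: the setting, unless another is named: electronic energy, ωB97M-V/def2-TZVP//B3LYP-D3(BJ)/def2-SVP, the gas phase, with a barrier measured from the separated molecules. The members are compared by their exo transition states, and the endo ones are left out. The highest barrier in electronic energy above the separated molecules at ωB97M-V/def2-TZVP//B3LYP-D3(BJ)/def2-SVP in the gas phase in the series is 26.2 kcal/mol, for the methyl member. Against that, the lowest barrier in electronic energy above the separated molecules at ωB97M-V/def2-TZVP//B3LYP-D3(BJ)/def2-SVP in the gas phase in the series is 20.9 kcal/mol, for the nitro member. For two of the remaining members, the barrier in electronic energy above the separated molecules at ωB97M-V/def2-TZVP//B3LYP-D3(BJ)/def2-SVP in the gas phase for the chloro member, 24.0 kcal/mol, and that for the hydrogen member, 25.0 kcal/mol, are about the same. The bromo member comes out with a barrier of 23.7 kcal/mol in electronic energy above the separated molecules at ωB97M-V/def2-TZVP//B3LYP-D3(BJ)/def2-SVP in the gas phase for the bromo member.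

I take one quantity at a time now. I begin with the length of C5-C4 at the transition state. In rising order of the length of C5-C4 at the transition state: the hydrogen member, 2.05 Å; the chloro member, 2.09 Å, and the methyl member, 2.09 Å, and the bromo member, 2.10 Å, about the same; the nitro member, 2.16 Å. Does this distance go along with the barrier?

Among the five members, in five of the six pairs that differ in both, the lower barrier in electronic energy above the separated molecules at ωB97M-V/def2-TZVP//B3LYP-D3(BJ)/def2-SVP in the gas phase goes with the longer C5-C4 distance at the transition state, in the other one with the shorter; in two further pairs the barrier differs though that distance does not.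

Now the other new bond, C3-O6. In rising order of the length of C3-O6 at the transition state: the nitro member, 1.93 Å; the bromo member, 1.99 Å, and the chloro member, 1.99 Å, and the methyl member, 1.99 Å, about the same; the hydrogen member, 2.04 Å. Does this distance go along with the barrier as well?

Among the five members, in five of the six pairs that differ in both, the lower barrier in electronic energy above the separated molecules at ωB97M-V/def2-TZVP//B3LYP-D3(BJ)/def2-SVP in the gas phase goes with the shorter C3-O6 distance at the transition state, in the other one with the longer; in two further pairs the barrier differs though that distance does not.

Now the reaction energies. In rising order of the reaction energy in electronic energy between the separate, relaxed molecules of the two sides at ωB97M-V/def2-TZVP//B3LYP-D3(BJ)/def2-SVP in the gas phase: the bromo member, -31.2 kcal/mol, and the chloro member, -30.2 kcal/mol, about the same; the nitro member, -29.0 kcal/mol, and the hydrogen member, -28.2 kcal/mol, about the same; the methyl member, -26.9 kcal/mol. Does the reaction energy go along with the barrier here?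

Among the five members, in five of the seven pairs that differ in both, the lower barrier in electronic energy above the separated molecules at ωB97M-V/def2-TZVP//B3LYP-D3(BJ)/def2-SVP in the gas phase goes with the lower reaction energy between the separate, relaxed molecules of the two sides, in the other two with the higher: the two do not go one way together; in one further pair the barrier differs though the reaction energy does not.

The next quantity needs a definition: by bond order is meant the Wiberg bond order in the IAO basis, at B3LYP-D3(BJ)/def2-SVP. How far has each new bond come at the transition state? I start with the hydrogen member. C5-C4 has made 47% of its change in bond order at the transition state of the hydrogen member, and C3-O6 has made 36% of its change in bond order. I turn to the methyl member. C5-C4 has made 46% of its change in bond order at the transition state of the methyl member, and C3-O6 has made 39% of its change in bond order. Then the two halogens, chloro and bromo, one at a time. C5-C4 has made 45% of its change in bond order at the transition state of the chloro member, and C3-O6 has made 39% of its change in bond order. C5-C4 has made 45% of its change in bond order at the transition state of the bromo member, and C3-O6 has made 39% of its change in bond order. That leaves the nitro member. C5-C4 has made 40% of its change in bond order at the transition state of the nitro member, and C3-O6 has made 43% of its change in bond order. I commit to the calculation's verdict on this pair: at the transition state of the nitro member, C3-O6 and C5-C4 are about equally far along. One question remains: where on the path does the saddle point sit? The transition state is central in all five members.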